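Look at the structures as drawn, `CCC[C:8]#[N+:6][S-:7].C[C:2]#[C:5]C(F)(F)F>>CCC[c:8]1[n:6][s:7][c:2](C)[c:5]1C(F)(F)F`, and start with what sits on the reacting atoms. On the left you have a nitrile sulfide, a chain of three atoms: C8, N6 and S7. C8 carries a propyl group. N6 stands in the middle with a formal plus charge and no substituent, and S7 closes the chain with a formal minus charge. C8-N6 is drawn as a triple bond. Now the partner, an unsymmetrical alkyne. C2 carries a methyl group, C5 carries a trifluoromethyl group, and C5-C2 is drawn as a triple bond.

What do you see on the right? The product is an isothiazole, a five-membered ring built from C8, N6, S7, C2 and C5. Walk round that ring and write down the neighbours: S7 is bonded to N6 and to C2, and C8 is bonded to N6 and to C5. Which end of the chain meets which alkyne carbon, then? The drawing answers it: the sulfur end meets the carbon with the methyl group, and the carbon with the propyl group meets the carbon with the trifluoromethyl group. Two bonds form, S7-C2 and C8-C5. Every atom of both reactants is still there in the product, and the formal charges of N6 and S7 are gone from the drawing. In the ring, the propyl group on C8 and the trifluoromethyl group on C5 stand on neighbouring atoms.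

Energies are electronic, at B3LYP-D3(BJ)/def2-SVP; the barrier is counted from the complex of the two partners; each number in a solvent rests on single points at the gas-phase geometries and is set against the gas phase; 0.5 kcal/mol or less counts as about the same. The calculation finds a barrier of 11.7 kcal/mol in the gas phase. C5, with its trifluoromethyl group, and C8, with its propyl group, are the pair joined in C8-C5. In the conductor-like model acetonitrile raises the barrier by 1.5 kcal/mol and toluene raises it by 0.8 kcal/mol. In SMD acetonitrile raises the barrier by 1.8 kcal/mol and toluene raises it by 1.3 kcal/mol. S7 and C2, with its methyl group, are the pair joined in S7-C2. The conductor-like model and SMD lie within 0.5 kcal/mol of each other in the barrier, for each solvent. Charges are IAO charges. The labelled atoms are C8, N6 and S7 of the nitrile sulfide and C2 and C5 of the alkyne: C8-C5 and S7-C2 form, and C8-N6 and C5-C2, triple bonds in the reactants as drawn, become bonds of the ring. Signs aside, the labelled atoms bear about as much charge at the transition state as at the reactant end of the path. Of every 100 steps computed alike whose labelled atoms bear about as much charge, signs aside, at the transition state, acetonitrile in the conductor-like model lowers the barrier in 48, leaves it about the same in 35 and raises it in 17: this step is one of the 17 with the higher barrier; in SMD acetonitrile raises this step's barrier.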